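`C[C:6]#[N+:2][CH-:5][C:3](F)=[CH2:8]>>C[C:6]1=[N:2][CH:5]=[C:3](F)[CH2:8]1`

`C[C:6]#[N+:2][CH-:5][C:3](Cl)=[CH2:8]>>C[C:6]1=[N:2][CH:5]=[C:3](Cl)[CH2:8]1`

Taken from left to right as drawn, the one reaction is a 1,5-electrocyclisation of a C-vinyl nitrile ylide and so is the other.

The fluoro member and the chloro member share one left-hand skeleton, an open chain: C6 bears a methyl group and is triply bonded to N2, which carries a positive charge; N2 is bonded to C5, which bears one hydrogen and a negative charge; C5 is bonded to C3; and C3 is double-bonded to the methylene carbon C8. The right-hand side of each reaction is an uncharged five-membered ring. Its atoms run C6, N2, C5, C3, C8. C6-C8 is the new bond, and it closes the ring. C3-C8 drops to a single bond, C5-C3 rises to a double bond, and C6-N2 drops from a triple to a double bond. The one group changed is the halogen: fluorine in the fluoro member, chlorine in the chloro member. On both sides it sits directly on C3, an atom whose bonds change, and next to C8, one end of the new bond.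

Structures are not part of the comparison: reactants and products are those of B3LYP-D3(BJ)/def2-SVP, and so are the harmonic frequencies; either member's reaction energy is a difference between the reactant and the product, each at its lowest located minimum: right-hand side less left-hand side; neither the level nor the medium changes: each number is a reaction energy at B3LYP-D3(BJ)/def2-SVP in the gas phase; reaction energies are ranked with their signs, the more negative being the lower, and not ranked at 1.0 kcal/mol or less apart; the conditions behind a free energy are an ideal gas at 1 atm for each molecule, and 298.15 K. In electronic energy the fluoro member shows a reaction energy of -36.7 kcal/mol, the chloro member one of -39.7 kcal/mol: the chloro member is lower in reaction energy by 3.0 kcal/mol. The reaction energies in free energy are -33.0 kcal/mol (the fluoro member) and -36.1 kcal/mol (the chloro member); the chloro member's reaction energy is the lower of the two, by 3.1 kcal/mol. Run the chloro member's reaction forwards and the fluoro member's backwards, on paper: the energy of that exchange is the chloro member's reaction energy less the fluoro member's. On going from electronic energy to free energy the reaction energy of the fluoro member shifts by +3.7 kcal/mol, the one of the chloro member by +3.6 kcal/mol; the difference between the two changes by 0.1 kcal/mol, from -3.0 kcal/mol to -3.1 kcal/mol. From 98 reactions of this class 112 pairs were formed and counted: the median sizes are 3.9 kcal/mol for the shift of a reaction energy and 0.6 kcal/mol for the change of a difference; in eight pairs out of ten the change stays at 1.1 kcal/mol or less; 81 pairs can be ranked in electronic energy, and in free energy the ranking is unchanged in 78, reversed in none and lost, as too close, in 3; this pair was itself counted. For one more pair from the class, take the difference as it stands in electronic energy and use that value in free energy: eight pairs out of ten stay within 1.1 kcal/mol; the lower member stays the lower in 78 of 81 pairs that can be ranked; one reaction energy alone shifts by 3.9 kcal/mol in the median, at least double the 0.6 kcal/mol of a difference; the accuracy of the harmonic treatment is not what these counts test. This pair's own difference changes by 0.1 kcal/mol between the two settings, within the rule's 1.1 kcal/mol; the ranking is the same both times: the chloro member lies lower in electronic energy and in free energy.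

How often such an estimate holds was counted on some computed cases of the class; for further cases it may hold less often.

With the geometries unchanged, a better level, ωB97M-V/def2-TZVP, gives electronic reaction energies of -45.7 kcal/mol for the fluoro member and -49.3 kcal/mol for the chloro member.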